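Notes to self on this step. The forecaster saw the structures, the bonds that change, the level, the medium and what was asked. It saw no number of the calculation.

The step as drawn: `CC(=O)N(C)[C:8](=[CH2:2])[CH2:4][N+:1](C)(C)[O-:3]>>CC(=O)N(C)[C:8]([CH2:2][O:3][N:1](C)C)=[CH2:4]`.

As drawn, from left to right, this step is a [2,3]-Meisenheimer rearrangement of an allylic amine oxide.

Reading the drawing first. N1 carries two methyl groups, O3 and C4, with a formal plus on N1 and a formal minus on O3. C4 is a methylene joined to C8. C8 carries the acetyl-methyl-amino group and a double bond to the methylene C2. On the product side C2-O3 forms and C4-N1 breaks, so O3 ends up between C2 and N1. C2-C8 drops to a single bond and C8-C4 rises to a double bond. N1 and O3 have no formal charge left in the product. The drawing leaves three questions open: how high the barrier is, how long the two changing bonds are at the saddle point, and where on the path that saddle point sits.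

Now the forecaster's reasoning, kept short. The forecaster pictured O3, N1, C4, C8 and C2 in one cyclic array. It reasoned that O3 would reach over to C2 as C4-N1 loosened. The forecaster argued that a weak and strongly polarized nitrogen-oxygen unit would give way to a neutral hydroxylamine with a normal carbon-oxygen single bond. It concluded that the step should be clearly exergonic. It judged that the acetyl-methyl-amino group on C8 would neither strongly help nor strongly hinder. It expected a barrier close to that of a simple allylic amine oxide. For the geometry it reasoned that both bond changes would occur together. It expected the forming C2-O3 and the breaking C4-N1 both to lie roughly midway between bonded and separated, with C4-N1 a little longer. The forecaster concluded that the exergonic drive should leave the transition state central.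

On to the calculation, question by question. The path runs in one stage, through a saddle point with a single imaginary frequency of 200i cm-1.

For the energies, here the level is ωB97M-V/def2-TZVP//B3LYP-D3(BJ)/def2-SVP in the gas phase, energies are told in free energy (low modes after Grimme, 1 atm) and a barrier is measured from the reactant at its lowest located minimum, save where something else is named.

How high is the climb? The calculation arrives at a 21.3 kcal/mol barrier at ωB97M-V/def2-TZVP//B3LYP-D3(BJ)/def2-SVP in the gas phase, in free energy (low modes after Grimme, 1 atm), above the reactant at its lowest located minimum. The blind forecast of 22.0 kcal/mol for the barrier in free energy (low modes after Grimme, 1 atm) above the reactant at its lowest located minimum at ωB97M-V/def2-TZVP//B3LYP-D3(BJ)/def2-SVP in the gas phase lies 0.7 kcal/mol over the calculated value and counts as a hit.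

Across the whole step there is a reaction energy of -12.1 kcal/mol at ωB97M-V/def2-TZVP//B3LYP-D3(BJ)/def2-SVP in the gas phase, in free energy (low modes after Grimme, 1 atm), between the reactant and the product, each at its lowest located minimum.

Next the geometry, starting with the new bond. The optimised product has C2-O3 measuring 1.42 Å at the product end of the path, and the saddle point has C2-O3 measuring 2.12 Å at the transition state. The forecast of 2.05 Å for C2-O3 is 0.07 Å shorter than the calculated value and counts as a hit.

Then the bond that breaks. The path starts with C4-N1 measuring 1.54 Å at the reactant end of the path and arrives at C4-N1 measuring 2.21 Å at the transition state. The forecast of 2.15 Å for C4-N1 is 0.06 Å shorter than the calculated value and counts as a hit.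

Last question: where the saddle point sits. For this, by bond order is meant the Wiberg bond order in the IAO basis, by charge the IAO charge, at B3LYP-D3(BJ)/def2-SVP.

The atoms with the formal charges come up here, then the two methylene ends. For O3 the path has a charge of -0.71 e on O3 at the reactant end of the path, then a charge of -0.45 e on O3 at the transition state. N1 comes with a charge of 0.28 e on N1 at the reactant end of the path, then a charge of 0.15 e on N1 at the transition state. At the methylene ends there is a charge of -0.28 e on C2 at the reactant end of the path, then a charge of -0.20 e on C2 at the transition state. The other end shows a charge of -0.16 e on C4 at the reactant end of the path, then a charge of -0.27 e on C4 at the transition state.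

Now the bonds themselves. The saddle point has C2-O3 with a bond order of 0.34 and C4-N1 with a bond order of 0.32. In the carbon frame it has C8-C4 with a bond order of 1.41 and C2-C8 with a bond order of 1.46.

C2-O3 has covered 36% of the way to its product bond order, and C4-N1 has covered 64% of the way to its product bond order. Along the path C4-N1 changes before C2-O3, and the saddle point has a synchronicity of 0.72 at the transition state. The motion over the saddle point splits up like this: C2-O3 makes up 66% of the stretching of the two forming and breaking bonds in the imaginary mode, and C4-N1 makes up 34% of the stretching of the two forming and breaking bonds in the imaginary mode. On average the two forming and breaking bonds stand at 50% of their change in bond order at the transition state. The blind forecast that the transition state would be central holds: this is a central transition state.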